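`C/[N+:7]([O-:9])=[CH:8]/C1CC1.CO[CH:5]=[CH2:4]`

Which carbon of the alkene `CO[CH:5]=[CH2:4]` ends up bound to O9 of the dipole `C/[N+:7]([O-:9])=[CH:8]/C1CC1`?

Begin with what the drawing can settle. In the dipole, O9 and C8 are the two ends and N7, which bears a methyl group, stands between them; C8 carries the cyclopropyl ring. In the alkene, C5 carries the methoxy group and C4 is the methylene end. One way of joining them is drawn here: `C/[N+:7]([O-:9])=[CH:8]/C1CC1.CO[CH:5]=[CH2:4]>>CO[C@H:5]1[C@H:8](C2CC2)[N:7](C)[O:9][CH2:4]1`. Two bonds form on any of the routes, and a ring of five atoms closes. C8-N7 drops to a single bond, and C5-C4 drops to a single bond.

The fork has two levels. In one pairing, C8-C5 forms and O9-C4 forms, which puts the substituted carbon at carbon. The endo substituted carbon at carbon path ends in `CO[C@@H:5]1[CH2:4][O:9][N:7](C)[C@H:8]1C1CC1`, and the exo substituted carbon at carbon path ends in `CO[C@H:5]1[CH2:4][O:9][N:7](C)[C@H:8]1C1CC1`. In the other pairing, C8-C4 forms and O9-C5 forms, which puts the substituted carbon at oxygen. The endo substituted carbon at oxygen path ends in `CO[C@H]1C[C@H](C2CC2)N(C)O1`, and the exo substituted carbon at oxygen path ends in `CO[C@H]1C[C@@H](C2CC2)N(C)O1`. That makes four names, and the drawing stops there. Which pairing has the lower barrier? Once the pairing is fixed, does endo against exo matter at all? And does the energy released by the ring closure have any bearing on the barrier?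

What has to be known at each saddle point? Two things are needed for each new bond: its length, and how far its bond order has travelled. Throughout, bond orders are Wiberg bond orders in the IAO basis, at B3LYP-D3(BJ)/def2-SVP.

Start with the pairing that puts the substituted carbon at carbon. The optimised structure of its endo form has C8-C5 at 2.14 Å and O9-C4 at 2.07 Å at the transition state of the endo substituted carbon at carbon path. C8-C5 has covered 43% of the way to its product bond order, and O9-C4 has covered 40% of the way to its product bond order.

Now turn to the pairing that puts the substituted carbon at oxygen. Its endo form has C8-C4 at 2.14 Å and O9-C5 at 2.20 Å at the transition state of the endo substituted carbon at oxygen path. C8-C4 has covered 42% of the way to its product bond order, and O9-C5 has covered 31% of the way to its product bond order.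

What about its exo counterpart? Here the calculation locates C8-C4 at 2.14 Å and O9-C5 at 2.21 Å at the transition state of the exo substituted carbon at oxygen path. C8-C4 has covered 41% of the way to its product bond order, and O9-C5 has covered 30% of the way to its product bond order.

One form is still missing, the exo form of the carbon pairing, which has C8-C5 at 2.15 Å and O9-C4 at 2.02 Å at the transition state of the exo substituted carbon at carbon path. C8-C5 has covered 45% of the way to its product bond order, and O9-C4 has covered 44% of the way to its product bond order.

Where, then, does each saddle point stand along its own path? The transition state of the endo substituted carbon at carbon path is central, and the transition state of the exo substituted carbon at carbon path is central. The transition state of the endo substituted carbon at oxygen path is early, and the transition state of the exo substituted carbon at oxygen path is early.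

Lengths and bond orders give no heights, and a sceptic asks for those next. The convention for every energy from here on: the setting, unless another is named: electronic energy, ωB97M-V/def2-TZVP//B3LYP-D3(BJ)/def2-SVP, the gas phase, with a barrier measured from the separated molecules. Set out from one common zero, in rising order of the barrier in electronic energy above the separated molecules at ωB97M-V/def2-TZVP//B3LYP-D3(BJ)/def2-SVP in the gas phase: the exo substituted carbon at oxygen path, 12.3 kcal/mol; the endo substituted carbon at oxygen path, 13.7 kcal/mol; the endo substituted carbon at carbon path, 19.5 kcal/mol; the exo substituted carbon at carbon path, 23.3 kcal/mol.

Does endo against exo matter within the oxygen pairing? The barrier in electronic energy above the separated molecules at ωB97M-V/def2-TZVP//B3LYP-D3(BJ)/def2-SVP in the gas phase of the endo substituted carbon at oxygen path lies 1.4 kcal/mol above that of the exo substituted carbon at oxygen path. For that pair, the exo substituted carbon at oxygen path is favoured over the endo substituted carbon at oxygen path, of the paths computed.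

And how far apart do the two pairings stand? Two gaps answer that. The barrier in electronic energy above the separated molecules at ωB97M-V/def2-TZVP//B3LYP-D3(BJ)/def2-SVP in the gas phase of the exo substituted carbon at oxygen path lies 7.2 kcal/mol below that of the endo substituted carbon at carbon path. The barrier in electronic energy above the separated molecules at ωB97M-V/def2-TZVP//B3LYP-D3(BJ)/def2-SVP in the gas phase of the exo substituted carbon at carbon path lies 11.0 kcal/mol above that of the exo substituted carbon at oxygen path.

One quantity remains to be checked, the energy of the finished rings. In rising order of the reaction energy in electronic energy between the separate, relaxed molecules of the two sides at ωB97M-V/def2-TZVP//B3LYP-D3(BJ)/def2-SVP in the gas phase: the exo substituted carbon at oxygen path, -37.7 kcal/mol, and the endo substituted carbon at oxygen path, -37.3 kcal/mol, about the same; the endo substituted carbon at carbon path, -27.7 kcal/mol; the exo substituted carbon at carbon path, -25.5 kcal/mol.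

Does the reaction energy go along with the barrier across these paths?

Among the four paths, in every pair that differs in both, the lower barrier in electronic energy above the separated molecules at ωB97M-V/def2-TZVP//B3LYP-D3(BJ)/def2-SVP in the gas phase goes with the lower reaction energy between the separate, relaxed molecules of the two sides; in one further pair the barrier differs though the reaction energy does not.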